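`C[C@@H:3]1[CH:1]=[C:7](c2ccc(F)cc2)[CH2:5][N:8]=[N:6]1`

The bonds to be broken and made are all in this drawing, and C3-N6 and C5-N8 are the two that have to break: `C[C@@H:3]1[CH:1]=[C:7](c2ccc(F)cc2)[CH2:5][N:8]=[N:6]1>>C/[CH:3]=[CH:1]\[C:7](c1ccc(F)cc1)=[CH2:5].[N:8]#[N:6]`. As drawn, from left to right, this step is a retro-Diels-Alder loss of dinitrogen from a 3,6-dihydropyridazine to a diene.

The starting material is a six-membered ring of four carbons and two nitrogens, running C3, C1, C7, C5, N8, N6 and back to C3. N6 and N8 are joined by a double bond, and each nitrogen has one ring carbon as its other neighbour: N6 is bonded to C3, and N8 is bonded to C5. The ring's one carbon-carbon double bond joins C1 and C7. C3 is a stereocentre and carries a methyl group and a hydrogen. C1 carries a hydrogen. C7 carries the aryl group, a phenyl ring with fluorine para to the point of attachment. C5 is a plain methylene with two hydrogens. Neither nitrogen carries anything beyond its ring neighbour and its partner nitrogen.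

C3-N6 breaks and C5-N8 breaks, which opens the ring in two places and cuts out the two nitrogens as one unit. No two atoms that were apart in the ring become bonded. N8-N6 rises to a triple bond, and the nitrogens end as free dinitrogen. On the carbon side, C3-C1 rises to a double bond, with the methyl group on C3 and C7 on C1 drawn cis across it, so C3 is no longer a stereocentre. C7-C5 rises to a double bond, and C5 is now a terminal methylene. C1-C7 drops to a single bond, and C7 still bears the aryl group. The aryl ring and its fluorine are drawn the same on both sides of the arrow.

Counted from the reactant at its lowest located minimum; in this class one molecule passes through the saddle point; all at B3LYP-D3(BJ)/def2-SVP in the gas phase, the geometries and harmonic frequencies too. Zero-point energy is what a molecule's vibrations keep at absolute zero; a barrier takes in its change from starting point to saddle point. This reaction's barrier: 14.4 kcal/mol in electronic energy, 12.6 kcal/mol with zero-point energy; the correction is -1.8 kcal/mol. Over 337 counted reactions of the class: a median of -1.8 kcal/mol, -2.0 kcal/mol to -1.6 kcal/mol for four in five. Taking 1.8 kcal/mol off the electronic barrier of each of these reactions gave the one with zero-point energy to within 0.2 kcal/mol in at least four cases in five: the margin to keep. 14.4 kcal/mol less 1.8 kcal/mol leaves 12.6 kcal/mol; computed: 12.6 kcal/mol; the gap, 0.0 kcal/mol, lies inside the margin.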